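`C/[C:9]([CH:5]=O)=[C:6](\N)[CH2:2]O`

Both reactions share one skeleton and one set of changing bonds. In each reactant an alkene, C6-C9, carries a formyl group through C5 on C9 and a hydroxymethyl group through C2 on C6, and C9 bears a methyl group as well. The products are `O=[CH:5][CH2:2]O` and an alkyne. Between reactant and products, C2-C5 forms, C2-C6 breaks and C9-C5 breaks. The four reacting atoms C2, C5, C9 and C6 make up a four-membered ring at the transition state.

The one change is the remaining group on C6: an amino group in `C/[C:9]([CH:5]=O)=[C:6](\N)[CH2:2]O`, a methyl group in `C/[C:9]([CH:5]=O)=[C:6](\C)[CH2:2]O`. It sits directly on a reacting atom, the one from which C2 is cut off, and it stays on the alkyne, `CC#CN` or `CC#CC`. What does this exchange do to the barrier? Which distances in the four-membered ring respond to it, and which charges?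

On the energies, what follows is electronic energy at B3LYP-D3/TZVP in the gas phase wherever nothing else is named, with each barrier counted from the reactant as the data set optimised it on its own. The energies are the RGD1 data set's own, at B3LYP-D3/TZVP; the set assigned each saddle point to its reaction with a trained classifier and reports no path followed from any of them at a DFT level; bond orders and charges are ours, at B3LYP-D3(BJ)/def2-SVP on the data set's geometries. For the barrier the calculation gives a plain result: from the methyl member to the amino member the barrier in electronic energy at B3LYP-D3/TZVP in the gas phase (above the reactant as the data set optimised it on its own) goes down by 1.2 kcal/mol, from 97.4 kcal/mol to 96.2 kcal/mol.

The transition states are then set side by side, and by bond order is meant the Wiberg bond order in the IAO basis, by charge the IAO charge, at B3LYP-D3(BJ)/def2-SVP on the data set's geometries. The varied group stands on C6. The bond to ask about next is C2-C6, and here the calculation finds that the two members are about the same in the C2-C6 distance, the charge on C9 and the charge on C5, all at the transition state. Within each member, C2-C6 at the transition state of the amino member, 2.33 Å, is longer than C2-C5, 1.96 Å, and C2-C6 at the transition state of the methyl member, 2.33 Å, is longer than C2-C5, 1.90 Å.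

The carbon cut off from C6 is C2, and its new partner is C5. For this bond the calculation gives that C2-C5 at the transition state of the amino member, 1.96 Å, is longer than that bond at the transition state of the methyl member, 1.90 Å. The remaining breaking bond holds the formyl carbon to C9; the calculation gives a C9-C5 distance of 1.54 Å at the transition state of the amino member and a C9-C5 distance of 1.57 Å at the transition state of the methyl member. How far has this bond come beside the other two? In the amino member, C2-C6 is further along than C9-C5 at the transition state of the amino member, and at the transition state of the amino member, C2-C5 is further along than C9-C5. In the methyl member, at the transition state of the methyl member, C9-C5 is less advanced than C2-C6, and at the transition state of the methyl member, C2-C5 is further along than C9-C5. As to position, the calculation finds that the transition state is central in both members.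

On the product side the varied group stands on the alkyne, and the calculation gives that the reaction energy in electronic energy at B3LYP-D3/TZVP in the gas phase (between the molecules of the two sides, each as the data set optimised it on its own) for the amino member, 49.2 kcal/mol, is higher than that for the methyl member, 34.8 kcal/mol.

The charges remain. On the carbon that bears the varied group, the calculation finds that the charge on C6 at the transition state of the amino member, 0.16 e, is more positive than that at the transition state of the methyl member, 0.11 e. On the carbon of the hydroxymethyl group, it finds that the charge on C2 at the transition state of the amino member, -0.19 e, is more negative than that at the transition state of the methyl member, -0.13 e. Which charge on C2 goes with which barrier in this pair? In this pair the lower barrier in electronic energy at B3LYP-D3/TZVP in the gas phase goes with the more negative charge on C2 at the transition state.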